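`C=CC[N+:9](=[CH2:3])[O-:5].COC[C:8](C)=[CH2:1]`

How far does the barrier of a five-atom ring closure move when the one change is the group on C8 of the alkene?

The reaction, drawn here for the methoxymethyl member, shows the atoms that all four members have in common: `C=CC[N+:9](=[CH2:3])[O-:5].COC[C:8](C)=[CH2:1]>>C=CC[N:9]1[CH2:3][C@@:8](C)(COC)[CH2:1][O:5]1`. The dipole is the same molecule throughout, `C=CC[N+:9](=[CH2:3])[O-:5]`. Its N9 carries a formal positive charge and three neighbours: the formally negative oxygen O5, the methylene carbon C3 through a double bond, and a three-carbon chain that ends in a carbon-carbon double bond. That chain stands unchanged in the drawn product. The alkene, in this member `COC[C:8](C)=[CH2:1]`, has a terminal methylene carbon C1 and an inner carbon C8, and C8 bears a methyl group and the group that varies.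

Two bonds form, C3-C8 and O5-C1. C3-N9 drops to a single bond, and C8-C1 drops to a single bond. The new ring runs from N9 through C3, C8, C1 and O5 and back to N9, a ring of five atoms, and the formal charges of the dipole are gone from the drawn product. The reacting atoms form a ring of five atoms at the transition state of every member. C8 ends up bonded to C3, C1, the methyl group and the varied group, and it keeps no hydrogen.

The varied group therefore stands directly on a reacting atom, the one that receives C3. The drawings sort the members by the atom that joins this group to C8. In the methoxymethyl and ethyl members that atom is a methylene carbon; the methoxymethyl group has an oxygen next to this methylene carbon, and the ethyl alkene is `[CH2:1]=[C:8](C)CC`. The cyclopropyl alkene, `[CH2:1]=[C:8](C)C1CC1`, is joined through a carbon of a three-membered ring. The acetamido alkene, `[CH2:1]=[C:8](C)NC(C)=O`, stands apart as drawn: a nitrogen sits on C8, and that nitrogen carries a hydrogen and a carbonyl group. Three members are thus joined through carbon and one through nitrogen.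

How high is the climb for each alkene, and do the members with the same kind of link stay close to one another? As for the energies, the level is ωB97M-V/def2-TZVP//B3LYP-D3(BJ)/def2-SVP in the gas phase, the energies are given in electronic energy and a barrier is counted from the complex of the two partners, unless something else is named. The members are compared by their exo transition states, and the endo ones are left out. Endo and exo go by the alkene's methyl group here, and not by the group that is varied. For the two groups joined through a methylene carbon, the barrier in electronic energy above the complex of the two partners at ωB97M-V/def2-TZVP//B3LYP-D3(BJ)/def2-SVP in the gas phase for the methoxymethyl member, 20.2 kcal/mol, and that for the ethyl member, 21.0 kcal/mol, are about the same. Turning to the two remaining groups, the barrier in electronic energy above the complex of the two partners at ωB97M-V/def2-TZVP//B3LYP-D3(BJ)/def2-SVP in the gas phase for the cyclopropyl member, 21.3 kcal/mol, is lower than that for the acetamido member, 24.0 kcal/mol. The four alkenes span a range of 3.8 kcal/mol between the lowest and the highest value of the barrier in electronic energy above the complex of the two partners at ωB97M-V/def2-TZVP//B3LYP-D3(BJ)/def2-SVP in the gas phase in the series.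

Which other quantity changes from member to member along with the barrier? The reaction energy is the one to take up next. For the finished ring, in rising order of the reaction energy in electronic energy between the minima at the two ends of the path at ωB97M-V/def2-TZVP//B3LYP-D3(BJ)/def2-SVP in the gas phase: the ethyl member, -28.4 kcal/mol; the methoxymethyl member, -27.0 kcal/mol, and the cyclopropyl member, -26.5 kcal/mol, about the same; the acetamido member, -21.9 kcal/mol.

The next quantity is the state of the two new bonds at the saddle point. By bond order is meant the Wiberg bond order in the IAO basis, at B3LYP-D3(BJ)/def2-SVP. How far has each of the two bonds come in each member? Measured in this way, the transition state is central in all four members. Among the groups joined through a methylene carbon, C3-C8 has made 43% of its change in bond order at the transition state of the methoxymethyl member, and O5-C1 has made 40% of its change in bond order. Turning to the ethyl member, C3-C8 has made 43% of its change in bond order at the transition state of the ethyl member, and O5-C1 has made 39% of its change in bond order.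

The nitrogen-linked alkene comes next. C3-C8 has made 42% of its change in bond order at the transition state of the acetamido member, and O5-C1 has made 41% of its change in bond order. At the transition state of the acetamido member, C3-C8 and O5-C1 are about equally far along. The alkene with the three-membered ring remains. C3-C8 has made 42% of its change in bond order at the transition state of the cyclopropyl member, and O5-C1 has made 39% of its change in bond order. C3-C8 and O5-C1 are about equally far along at the transition state of the cyclopropyl member.

What do the same two bonds look like as distances between atoms? The optimised structures of the methylene-linked pair have 2.11 Å for C3-C8 and 2.09 Å for O5-C1 at the transition state of the methoxymethyl member, and 2.12 Å for C3-C8 and 2.10 Å for O5-C1 at the transition state of the ethyl member. For the remaining pair, the calculation places 2.14 Å for C3-C8 and 2.07 Å for O5-C1 at the transition state of the acetamido member, and 2.16 Å for C3-C8 and 2.09 Å for O5-C1 at the transition state of the cyclopropyl member.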